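`CO[C:8]1=[N:6][C@@H:1](c2ccc(Br)cc2)[CH2:9]1`

The bonds in play are C9-C1, C9-C8, N6-C1 and C8-N6, and the step on the board is `CO[C:8]1=[N:6][C@@H:1](c2ccc(Br)cc2)[CH2:9]1>>CO[C:8](/[N:6]=[CH:1]\c1ccc(Br)cc1)=[CH2:9]`. As drawn, from left to right, this step is a four-electron ring opening of a 1-azetine. On the drawing, C9-C1 breaks. C9-C8 rises to a double bond, N6-C1 rises to a double bond, and C8-N6 drops to a single bond. The reactant is a four-membered ring and the product is an open chain. Now let us look at what sits on the reacting atoms. C8 carries the methoxy group, C1 carries the bromophenyl group, and C9 is a methylene end.

That leaves us with some questions for the saddle point. How far does C9-C1 stretch on the way there? Do the other three bonds move with it, or does one of them stay close to its drawn order? And what happens to the charge on the two carbons of C9-C1?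

We take the ring bond to begin with. The optimised structures give C9-C1 measuring 1.57 Å at the reactant end of the path and C9-C1 measuring 2.23 Å at the transition state. To say how far each bond has come, we need a convention: by bond order is meant the Wiberg bond order in the IAO basis, by charge the IAO charge, at B3LYP-D3(BJ)/def2-SVP. The breaking bond shows a bond order of 0.49 for C9-C1 at the transition state, and C9-C1 stands at 51% of its change in bond order. The other three show a bond order of 1.27 for C9-C8, a bond order of 1.30 for N6-C1 and a bond order of 1.46 for C8-N6.

Next, the two carbons. We read C9 with a charge of -0.29 e at the reactant end of the path beside C9 with a charge of -0.38 e at the transition state. Its partner shows C1 with a charge of 0.02 e at the reactant end of the path beside C1 with a charge of 0.07 e at the transition state.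

Where does all this place the saddle point between reactant and product? The transition state is central, and along the path the bonds change in one stage.

How high is the climb to that point? What follows is electronic energy at ωB97M-V/def2-TZVP on geometries from B3LYP-D3(BJ)/def2-SVP in the gas phase wherever nothing else is named, with each barrier counted from the minimum at the reactant end of the path. The calculation gives a barrier in electronic energy above the minimum at the reactant end of the path at ωB97M-V/def2-TZVP//B3LYP-D3(BJ)/def2-SVP in the gas phase that comes to 42.5 kcal/mol. And where does the step end? We close the path with a reaction energy of 10.5 kcal/mol in electronic energy between the minima at the two ends of the path at ωB97M-V/def2-TZVP//B3LYP-D3(BJ)/def2-SVP in the gas phase.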